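`c1ccc([CH:6]=[N+:4]=[N-:5])cc1.C[C:2]#[C:1]C(F)F`

Bonds to make: C6-C2 and N5-C1, in `c1ccc([CH:6]=[N+:4]=[N-:5])cc1.C[C:2]#[C:1]C(F)F>>C[C:2]1=[C:1](C(F)F)[N:5]=[N:4][C@@H:6]1c1ccccc1`; no bond has to break. The step drawn here, read from left to right, is a 1,3-dipolar cycloaddition of a diazo compound to an alkyne. The diazo compound is `c1ccc([CH:6]=[N+:4]=[N-:5])cc1`: C6 carries one hydrogen and a phenyl ring and is double-bonded to N4, which has the formal plus charge, and N4 is double-bonded to the terminal N5, which has the formal minus charge. The alkyne is `C[C:2]#[C:1]C(F)F`: its triple bond runs between C2 and C1, C2 carries a methyl group, and C1 carries a difluoromethyl group. The pairing of the ends is fixed by the drawing: C6, the phenyl-bearing carbon, joins the methyl-bearing C2, and the terminal N5 joins C1, the carbon with the difluoromethyl group. C6-N4 drops to a single bond. C2-C1 starts as the triple bond and is drawn double in the product. At the saddle point the reacting atoms form a ring of five atoms. What is new in `C[C:2]1=[C:1](C(F)F)[N:5]=[N:4][C@@H:6]1c1ccccc1` is a five-membered ring, neutral as drawn, with no formal charges on N4 or N5. C6 now bears four single bonds, to hydrogen, the phenyl ring, N4 and C2, and is a stereocentre drawn with one configuration. Geometries from B3LYP-D3(BJ)/def2-SVP; on them electronic energies in the gas phase, barriers from the complex of the two partners. Between B3LYP-D3(BJ)/def2-SVP and B3LYP-D3(BJ)/def2-TZVP this step's barrier moves by +0.3 kcal/mol: from 20.1 kcal/mol to 20.4 kcal/mol. The moves of 54 steps computed alike in its class have the median +0.7 kcal/mol; the middle eight tenths reach from 0.0 kcal/mol to +1.2 kcal/mol: this step lies inside that span. On a next step computed alike the B3LYP-D3(BJ)/def2-SVP barrier and the class's median together estimate the barrier that B3LYP-D3(BJ)/def2-TZVP would give, allowance 0.7 kcal/mol: of the steps counted, eight of ten or more bear that out. Before anything is added, this step's two barriers stand 0.3 kcal/mol apart; the sum comes to 20.8 kcal/mol with the median, 0.4 kcal/mol away: within the allowance; on this step the median added makes the miss larger, not smaller. This step belongs to the 54 steps counted.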